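`O=[N+]([O-])c1cccc([C@H:2]2[CH:8]=[CH:6][CH2:5][S@@:4](=O)[O:9]2)c1>>O=[N+]([O-])c1cccc(/[CH:2]=[CH:8]/[CH:6]=[CH2:5])c1.O=[S:4]=[O:9]` is the 3-nitrophenyl member and `O=[S@:4]1[CH2:5][CH:6]=[CH:8][C@@H:2](c2ccc(Cl)cc2)[O:9]1>>O=[S:4]=[O:9].Clc1ccc(/[CH:2]=[CH:8]/[CH:6]=[CH2:5])cc1` is the 4-chlorophenyl member. Read from left to right, both reactions drawn here are of one class: each is a retro-hetero-Diels-Alder loss of sulfur dioxide from a sultine to a diene.

The single change between the two structures is the group on C2: the 3-nitrophenyl member carries a 3-nitrophenyl group there, the 4-chlorophenyl member a 4-chlorophenyl group. The rest of the drawing is common to both. Each reactant is a six-membered ring of C2, C8, C6, C5, S4 and O9. In that ring C2 is a carbon with one hydrogen, bonded to O9 and to C8; C8 and C6 are joined by the ring's double bond; C5 is a methylene carbon between C6 and S4; S4 is bonded to O9 and carries a further oxygen, doubly bonded and outside the ring.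

As drawn, two bonds break, C5-S4 and C2-O9, and no bond forms. In the same step C5-C6 rises to a double bond, C8-C2 rises to a double bond, O9-S4 rises to a double bond, and C6-C8 drops to a single bond.

The changed group is attached directly to C2, an atom at which one of the breaking bonds ends. The nitro group stands meta to the ring carbon bonded to C2, the chlorine para to it, and neither of these substituents is bonded to a reacting atom. The products are sulfur dioxide, made up of S4, O9 and the outer oxygen, and a diene whose chain runs C2, C8, C6, C5, with a terminal methylene at C5 and the changed group on C2.

Electronic energy and the gas phase apply to every barrier here; at 1.0 kcal/mol or less a gap counts as too close to call; each structure is the one optimised at B3LYP-D3(BJ)/def2-SVP, whatever the level of its energy; the zero of both barriers is the reactant at its lowest located minimum. For the 3-nitrophenyl member the barrier at M06-2X/def2-TZVP is 20.8 kcal/mol, for the 4-chlorophenyl member it is 19.7 kcal/mol; the gap is 1.1 kcal/mol, and the lower barrier is the 4-chlorophenyl member's. At ωB97M-V/def2-TZVP, the 3-nitrophenyl member has a barrier of 20.7 kcal/mol and the 4-chlorophenyl member one of 19.7 kcal/mol; the gap, 1.0 kcal/mol, is too close to call. Between M06-2X/def2-TZVP and ωB97M-V/def2-TZVP the two barriers move by -0.1 kcal/mol (the 3-nitrophenyl member) and 0.0 kcal/mol (the 4-chlorophenyl member): the gap (the 4-chlorophenyl member's barrier less the 3-nitrophenyl member's) goes from -1.1 kcal/mol to -1.0 kcal/mol and so moves by 0.1 kcal/mol. Among 240 counted pairs that 221 reactions of the class form, a single barrier moves by a median of 0.3 kcal/mol, the gap of a pair by a median of 0.2 kcal/mol, signs left aside; eight of ten gaps stay within 0.5 kcal/mol; the order that is called at M06-2X/def2-TZVP, in 110 pairs, stands at ωB97M-V/def2-TZVP in 98, is turned round in none and is too close to call in 12; this pair is among those counted. For a further pair of this class, the gap at ωB97M-V/def2-TZVP is estimated as the gap at M06-2X/def2-TZVP, plus or minus 0.5 kcal/mol in eight cases of ten; a barrier by itself moves by 0.3 kcal/mol in the median, more than a gap (0.2 kcal/mol) but less than twice as far; none of these numbers says how accurate either level is. With 0.1 kcal/mol, the move of this pair's gap lies within the allowance of 0.5 kcal/mol; the order of the two is called at M06-2X/def2-TZVP and too close to call at ωB97M-V/def2-TZVP.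

How often such an estimate holds was counted on some computed cases of the class; for further cases it may hold less often.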